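What can be read off the drawing alone? The reactant `C[c:5]1[o:2][cH:1][n:6][cH:9]1` is a five-membered ring that holds one oxygen, O2, and one nitrogen, N6. C1 carries a hydrogen and stands between O2 and N6. C5 carries the methyl group and is bonded to O2 and to C9; C9 carries a hydrogen and is bonded to N6. The product `C[C:5]([O-:2])=[CH:9][N+:6]#[CH:1]` is an open chain with a negative formal charge on O2 and a positive one on N6.

Which bonds must change to get from one drawing to the other? C1-O2 breaks, and with it the ring opens. N6-C1 gains multiple-bond character and is drawn as a triple bond in the product. O2 stays attached to C5, next to the methyl group, and C1 ends the chain with its hydrogen. No atom leaves and none arrives; the whole step is `C[c:5]1[o:2][cH:1][n:6][cH:9]1>>C[C:5]([O-:2])=[CH:9][N+:6]#[CH:1]`.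

A drawing carries no energy, so a convention has to be fixed before any height is named. Here energies are given in electronic energy at B3LYP-D3(BJ)/def2-SVP in the gas phase, unless something else is named, and a barrier is counted from the minimum at the reactant end of the path. The saddle point and the minima on both sides of it were optimised at B3LYP-D3(BJ)/def2-SVP, and each further level enters as a single point on those structures.

What remains open? How does the barrier of this ring opening differ when the energy is taken at another level? What does each of the two further levels do to it, and by how much?

The sceptic asks for the differences before the heights. For the one level, going from B3LYP-D3(BJ)/def2-SVP to M06-2X/def2-TZVP//B3LYP-D3(BJ)/def2-SVP, in electronic energy in the gas phase, raises the barrier, counted from the minimum at the reactant end of the path, by 7.9 kcal/mol. For the other, going from B3LYP-D3(BJ)/def2-SVP to ωB97M-V/def2-TZVP//B3LYP-D3(BJ)/def2-SVP, in electronic energy in the gas phase, raises the barrier, counted from the minimum at the reactant end of the path, by 6.7 kcal/mol.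

How high, then, is the saddle point itself at each of the three levels? In the calculation, with the saddle point and the minima on both sides kept as optimised at B3LYP-D3(BJ)/def2-SVP, the barrier in electronic energy above the minimum at the reactant end of the path in the gas phase comes to 46.1 kcal/mol at B3LYP-D3(BJ)/def2-SVP, 54.0 kcal/mol at M06-2X/def2-TZVP and 52.8 kcal/mol at ωB97M-V/def2-TZVP.

And where does the open chain lie relative to the ring? At the geometry's own level the step has a 42.2 kcal/mol reaction energy in electronic energy between the minima at the two ends of the path at B3LYP-D3(BJ)/def2-SVP in the gas phase. The next level in the same order gives a 48.7 kcal/mol reaction energy in electronic energy between the minima at the two ends of the path at M06-2X/def2-TZVP//B3LYP-D3(BJ)/def2-SVP in the gas phase. The remaining level yields a 49.5 kcal/mol reaction energy in electronic energy between the minima at the two ends of the path at ωB97M-V/def2-TZVP//B3LYP-D3(BJ)/def2-SVP in the gas phase.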